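Question: for the loss of a hydrogen molecule from the ring `O=C1[CH2:1][CH:2]=[CH:3][CH2:6]N1`, how high is the barrier, how long are H1-H6 and C1-H1 at the saddle point, and where between the two sides does that saddle point lie?

The forecaster could see the drawn structures, the list of bonds that change, the method and the medium. It could see no energy, no length and no bond order. The labelled reaction is `O=C1N[CH2:6][CH:3]=[CH:2][CH2:1]1>>[H][H].O=c1[nH][cH:6][cH:3][cH:2][cH:1]1`. In the reactant, C1 carries H1 and C6 carries H6. C1 is bonded to C2, C6 is bonded to C3, and a double bond joins C2 and C3. Between the reactant and the products, C1-H1 breaks, C6-H6 breaks and H1-H6 forms. The six atoms C1, H1, H6, C6, C3 and C2 make up the ring of reacting atoms at the transition state.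

The forecaster reasoned that six electrons shift at once within this ring of atoms. It reasoned that the two bonds from carbon to hydrogen must stretch a good deal while the bond between the two hydrogens is only partly made, and it expected a high intrinsic cost from that. The forecaster thought that the carbonyl group beside C1 and the nitrogen beside C6 would polarise the two hydrogens in opposite senses, and it expected this to take something off the barrier. For the geometry, the forecaster pictured C1-H1 as clearly stretched, and it expected H1-H6 to be within bonding reach yet still longer than in the finished hydrogen molecule. The forecaster judged that breaking and forming would both stand near the middle of their change, and it expected the heat of reaction to push the saddle point toward neither side.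

Now the calculated geometry. In the reactant the calculation gives C1-H1 measuring 1.10 Å in the reactant as the data set optimised it and C6-H6 measuring 1.11 Å. The saddle point shows lengths of 0.98 Å for H1-H6 and 1.55 Å for C1-H1 and 1.52 Å for C6-H6 at the transition state. On the two breaking bonds side by side: C1-H1 at the transition state, 1.55 Å, and C6-H6, 1.52 Å, are about the same. On the product side the calculation gives H1-H6 measuring 0.75 Å in the products as the data set optimised them together. The saddle point has a single imaginary frequency of 1421i cm-1.

How far each bond has changed needs a definition: bond orders are Wiberg bond orders in the IAO basis and charges are IAO charges, at B3LYP-D3(BJ)/def2-SVP on the data set's geometries. On the share of each bond's change: H1-H6 has made 47% of its change in bond order at the transition state, C1-H1 has made 56% of its change in bond order, and C6-H6 has made 54% of its change in bond order. On the two breaking bonds: C1-H1 and C6-H6 are about equally far along at the transition state. As an average, the three forming and breaking bonds have made 52% of their change in bond order on average at the transition state. In the carbon frame the calculation gives C1-C2 with a bond order of 1.29, C3-C6 with a bond order of 1.26 and C2-C3 with a bond order of 1.60. For the polarity of the two hydrogens, the calculation gives H1 with a charge of 0.05 e and H6 with a charge of 0.01 e.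

The energies need a convention: energies are given in enthalpy at B97-D3/def2-mSVP in the gas phase, unless something else is named, and a barrier is counted from the reactant as the data set optimised it. The energies at B97-D3/def2-mSVP are those of the data set of Grambow, Pattanaik and Green; the set checked that the motion of the imaginary mode fits the bonds that change and reports no path followed down from the saddle point; bond orders, charges and any energy named at B3LYP-D3(BJ)/def2-SVP are ours, on the data set's geometries. The calculation gives a barrier of 42.5 kcal/mol in enthalpy at B97-D3/def2-mSVP in the gas phase (above the reactant as the data set optimised it). Between the two sides it gives a reaction energy of 3.5 kcal/mol in enthalpy at B97-D3/def2-mSVP in the gas phase (between the two sides as the data set optimised them). For the back reaction it gives a reverse barrier of 39.0 kcal/mol in enthalpy at B97-D3/def2-mSVP in the gas phase (above the products as the data set optimised them together, as one complex).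

The verdicts come item by item. On the barrier: the blind forecast of 42.0 kcal/mol for the barrier in enthalpy at B97-D3/def2-mSVP in the gas phase (above the reactant as the data set optimised it) came out 0.5 kcal/mol too low, which counts as a hit. On the forming bond: the blind forecast of 1.00 Å for H1-H6 at the transition state came out 0.02 Å too long, which counts as a hit. On the breaking bond at C1: the forecast of 1.48 Å for C1-H1 came out 0.07 Å too short, which counts as a hit. On the position of the saddle point: the blind forecast that the transition state would be central holds: this is a central transition state.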